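`C[C:7]#[N+:6][C-:3](c1cccc(C#N)c1)[CH:1]=[C:8](C)[CH3:9]`

The bonds to be made and broken are H9-C7 and H9-C9, and the reaction as drawn is `C[C:7]#[N+:6][C-:3](c1cccc(C#N)c1)[CH:1]=[C:8](C)[CH3:9]>>C/[CH:7]=[N:6]/[C:3](c1cccc(C#N)c1)=[CH:1]\[C:8](C)=[CH2:9]`. H9-C9 breaks and H9-C7 forms: H9 leaves the methyl carbon C9 and ends up on C7. As drawn, from left to right, this step is a [1,6] shift of hydrogen from a methyl group, cis to the dipole on the far carbon of the vinyl group, to the nitrile carbon of a C-vinyl nitrile ylide, giving a 2-azatriene.

In the reactant, C7 carries a methyl group and is joined through N6 to C3. C3 carries an aryl ring with a cyano group and is bonded to C1, and C1 is double-bonded to C8, which holds two methyl groups, C9 being one of them. The formal charges stand on N6, positive, and on C3, negative; the product as drawn has neither. H9 therefore passes from one end of the chain C9, C8, C1, C3, N6, C7 to the other. Along that chain, N6-C7 drops from a triple to a double bond, C1-C3 rises to a double bond, C8-C1 drops to a single bond and C9-C8 rises to a double bond.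

How high is the saddle point of this transfer? How far does that number differ from one level to another? What energy separates the two ends of the step?

The saddle point and the minima on both sides were optimised at B3LYP-D3(BJ)/def2-SVP in the gas phase. The two other levels, B3LYP-D3(BJ)/6-31G(d) and M06-2X/6-311+G(d,p), are single points on those geometries. The level is B3LYP-D3(BJ)/def2-SVP in the gas phase, the energies are given in electronic energy and a barrier is counted from the reactant at its lowest located minimum, unless something else is named.

Start with the level that differs from the geometry's own in its basis set alone: from B3LYP-D3(BJ)/def2-SVP to B3LYP-D3(BJ)/6-31G(d)//B3LYP-D3(BJ)/def2-SVP the barrier, counted from the reactant at its lowest located minimum, moves by 0.3 kcal/mol: the two values count as about the same; both barriers are in electronic energy in the gas phase. Next comes the level with another functional and another basis set: from B3LYP-D3(BJ)/def2-SVP to M06-2X/6-311+G(d,p)//B3LYP-D3(BJ)/def2-SVP the barrier, counted from the reactant at its lowest located minimum, rises by 3.3 kcal/mol; both barriers are in electronic energy in the gas phase.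

Now the heights themselves, in the same order. For the transfer of H9, the calculation finds an 11.0 kcal/mol barrier above the reactant at its lowest located minimum, in electronic energy at B3LYP-D3(BJ)/def2-SVP in the gas phase. The first single-point level gives an 11.3 kcal/mol barrier above the reactant at its lowest located minimum, in electronic energy at B3LYP-D3(BJ)/6-31G(d)//B3LYP-D3(BJ)/def2-SVP in the gas phase. The second gives a 14.3 kcal/mol barrier above the reactant at its lowest located minimum, in electronic energy at M06-2X/6-311+G(d,p)//B3LYP-D3(BJ)/def2-SVP in the gas phase.

The two ends of the step remain. The product holds the new H9-C7 bond, with double bonds at C1-C3 and C9-C8. On the optimised minima, the step has a reaction energy of -17.9 kcal/mol between the reactant and the product, each at its lowest located minimum, in electronic energy at B3LYP-D3(BJ)/def2-SVP in the gas phase. The first single-point level gives a reaction energy of -19.8 kcal/mol between the reactant and the product, each at its lowest located minimum, in electronic energy at B3LYP-D3(BJ)/6-31G(d)//B3LYP-D3(BJ)/def2-SVP in the gas phase. The second gives a reaction energy of -21.7 kcal/mol between the reactant and the product, each at its lowest located minimum, in electronic energy at M06-2X/6-311+G(d,p)//B3LYP-D3(BJ)/def2-SVP in the gas phase.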